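The bonds that have to be made and broken are named by the atom labels of `C[CH2:9][OH:7].Fc1ccccc1[N:3]=[CH2:2]>>C[CH:9]=[O:7].Fc1ccccc1[NH:3][CH3:2]`. As drawn, from left to right, this step is an uncatalysed transfer of two hydrogens from an alcohol to an imine. H9-C2 and H7-N3 are the two new bonds, and H9-C9 and O7-H7 are the two that break. H9 passes from C9 to C2, and H7 passes from O7 to N3. The hydrogens leave two atoms bonded to each other, C9 and O7, and arrive at two atoms bonded to each other, C2 and N3. The alcohol is ethanol: C9 carries a methyl group, O7, H9 and another hydrogen, and O7 carries H7. In the imine, C2 is a methylene end doubly bonded to N3, and N3 carries a benzene ring with a fluorine on the ring carbon next to the one bound to N3. On the product side, ethanol has become acetaldehyde, in which C9-O7 rises to a double bond. The imine has become an amine: C2-N3 drops to a single bond, C2 is now a methyl carbon bearing the former H9, and N3 bears the former H7 beside C2 and the ring. No atom carries a formal charge on either side, and no third molecule appears in the drawing. The two levels differ in how the energy is computed, not in the structures: the geometries are those of B3LYP-D3(BJ)/def2-SVP; electronic energies in the gas phase are used throughout; by reaction energy is meant the difference between the separate, relaxed molecules of the two sides. The reaction energy of this step is -13.3 kcal/mol at M06-2X/def2-TZVP, -14.3 kcal/mol at ωB97M-V/def2-TZVP; the shift is -1.0 kcal/mol. Among the 188 steps counted for this class, the shift has a median of -1.2 kcal/mol, eight of ten from -1.6 kcal/mol to -0.9 kcal/mol; this step, one of those counted, lies inside that span. On a further step of the class, take 1.2 kcal/mol off its reaction energy at M06-2X/def2-TZVP to estimate the one at ωB97M-V/def2-TZVP, with a margin of 0.4 kcal/mol (how far that span reaches from its median); the margin tells how well the one level can stand in for the other in this class, not how accurate either is. This step by the rule: -13.3 kcal/mol less 1.2 kcal/mol comes to -14.5 kcal/mol, where ωB97M-V/def2-TZVP gives -14.3 kcal/mol; the two values lie 0.2 kcal/mol apart, inside the margin; without the median shift the two values lie 1.0 kcal/mol apart.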